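On seeing `C[C@H]1[CH2:2]C/[C:8]1=[N:6]\O` and `C[C@H]1[CH-:2]C[C+:8]1[NH:6]O`, the forecaster thought of a hydrogen shift within one molecule. As drawn, the reactant is a four-membered carbon ring that bears a methyl group and an oxime group. H2 stands on C2, a ring carbon. C8 is the ring carbon that carries the double bond to N6, and N6 carries the hydroxyl group. In the step, C2-H2 breaks. N6-H2 forms. In the drawn product C8 carries a positive formal charge and C2 a negative one, and N6 is joined to C8, to the former H2 and to the hydroxyl group.

The forecaster mistakenly reasoned that the two formal charges would stand on neighbouring carbons, though C2 and C8 in fact lie across the ring from each other, and from that mistake it reasoned that the charges would amount to a new double bond inside the ring. The forecaster pictured the migrating hydrogen as a bridge in a compressed arrangement of the reacting atoms, so that neither partial bond should be well aligned. The forecaster argued that an unassisted shift of this kind should be costly. The forecaster judged that the product should be less stable than the reactant, and it reasoned that the double bond it had wrongly placed inside the small ring would add to the cost. The methyl group was expected to matter little. The hydroxyl group on nitrogen was expected to make the transfer somewhat harder. From an unfavourable step the forecaster inferred that the saddle point should lie past the midpoint of the path. The breaking bond to carbon was expected to be stretched there, and the new bond to nitrogen was expected to stand close to its final length.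

The geometry comes first. The optimised reactant has C2-H2 measuring 1.10 Å at the reactant end of the path. The saddle point carries a single imaginary frequency of 969i cm-1, and the structure there shows C2-H2 measuring 1.79 Å at the transition state. On this distance, the forecast of 1.42 Å for C2-H2 came out 0.37 Å too short. The other bond to the migrating hydrogen appears as N6-H2 measuring 1.18 Å, set against N6-H2 measuring 1.02 Å at the product end of the path. The blind forecast of 1.33 Å for N6-H2 at the transition state came out 0.15 Å too long, which counts as a hit.

The motion along the imaginary mode can be divided between the two bonds: of the stretching of the two forming and breaking bonds in the imaginary mode, C2-H2 makes up 67%, and of the stretching of the two forming and breaking bonds in the imaginary mode, N6-H2 makes up 33%.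

How far each bond has come is a question for the bond orders. For what follows, the bond orders are of Wiberg's kind, in the IAO basis and the charges are IAO charges, at B3LYP-D3(BJ)/def2-SVP. The calculation finds N6-H2 with a bond order of 0.60 at the transition state and C2-H2 with a bond order of 0.32. The bond between the ring carbon and nitrogen enters as C8-N6 with a bond order of 1.33. In terms of progress, N6-H2 has made 69% of its change in bond order, and C2-H2 has made 67% of its change in bond order. On average the two forming and breaking bonds stand at 68% of their change in bond order. The same analysis yields a synchronicity of 0.99 at the transition state. As for the course of the step, the path runs in one stage, and along the path N6-H2 and C2-H2 change together. Regarding the place of the saddle point on the path, the blind forecast that the transition state would be late holds: the saddle point is late.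

The charges on the atoms that exchange the hydrogen can be followed from the starting minimum to the saddle point. The carbon has -0.24 e on C2 at the reactant end of the path and -0.32 e on C2 at the transition state. The hydrogen has 0.12 e on H2 at the reactant end of the path and 0.19 e on H2 at the transition state. The nitrogen has -0.13 e on N6 at the reactant end of the path and -0.16 e on N6 at the transition state.

The energies remain. Throughout, the level is ωB97M-V/def2-TZVP//B3LYP-D3(BJ)/def2-SVP in the gas phase and the energies are given in electronic energy, unless something else is named; a barrier is counted from the minimum at the reactant end of the path. The two ends of the path are separated by a reaction energy in electronic energy between the minima at the two ends of the path at ωB97M-V/def2-TZVP//B3LYP-D3(BJ)/def2-SVP in the gas phase that comes to 88.8 kcal/mol. The climb to the saddle point comes out as a barrier of 98.2 kcal/mol in electronic energy above the minimum at the reactant end of the path at ωB97M-V/def2-TZVP//B3LYP-D3(BJ)/def2-SVP in the gas phase. The blind forecast of 66.0 kcal/mol for the barrier in electronic energy above the minimum at the reactant end of the path at ωB97M-V/def2-TZVP//B3LYP-D3(BJ)/def2-SVP in the gas phase came out 32.2 kcal/mol too low.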